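`CC(C)/[CH:2]=[S+:4]/[O-:7].c1csc([CH:8]=[CH2:5])n1`

Which bonds have to be made and broken here, at C2, S4, O7, C5 and C8? You can read them off the scheme: `CC(C)/[CH:2]=[S+:4]/[O-:7].c1csc([CH:8]=[CH2:5])n1>>CC(C)[C@H:2]1[S:4][O:7][C@H:8](c2nccs2)[CH2:5]1`. Two bonds form, C2-C5 and O7-C8. What gives way, then? No bond breaks outright: C2-S4 drops to a single bond, and C5-C8 drops to a single bond.

Now look at where those labels sit. In the sulfur partner, C2 carries a hydrogen and an isopropyl group and is double-bonded to S4, and S4 carries O7. The drawing puts a formal plus on S4 and a formal minus on O7, so C2, S4 and O7 make a chain of three atoms. The other partner is a thiazole ring with a vinyl group on the ring carbon between sulfur and nitrogen. C8 is the vinyl carbon attached to that ring, and C5 is the methylene end.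

How do the two partners join? Each end of the chain takes one carbon of the vinyl group: C2 bonds to the methylene end C5, and O7 bonds to C8, the carbon that bears the thiazole ring. You can trace the new ring in the product: C2, S4, O7, C8, C5 and back to C2, a five-membered ring. The isopropyl group stays on C2, the thiazole ring stays on C8, and the methylene C5 stands between them. S4 is now bonded to C2 and O7, and the drawn product has no formal charges. What about S4-O7? It is drawn as a single bond on both sides of the arrow. Both C2 and C8 are stereocentres in the product as drawn.

At the saddle point the reacting atoms form a ring of five atoms, and the transition state is exo. How high is the barrier to it?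

Each number in a solvent rests on single points at the gas-phase geometries, in electronic energy at B3LYP-D3(BJ)/def2-SVP, and is set against the gas phase; the barrier is counted from the complex of the two partners; up to 0.5 kcal/mol counts as about the same. The calculation finds a barrier of 11.8 kcal/mol in the gas phase. With the conductor-like model, acetonitrile lowers the barrier by 0.1 kcal/mol; toluene lowers it by 0.1 kcal/mol: both count as about the same as in the gas phase. With SMD, acetonitrile lowers the barrier by 0.6 kcal/mol; toluene lowers it by 0.3 kcal/mol: the second counts as about the same as in the gas phase. The conductor-like model and SMD lie within 0.5 kcal/mol of each other in the barrier, for each solvent. Charges are IAO charges. The labelled atoms are C2, S4 and O7 of the three-atom chain and C5 and C8 of the vinyl group: C2-C5 and O7-C8 form, C2-S4 and C5-C8 drop to single bonds, and S4-O7 is drawn single on both sides. Signs aside, the labelled atoms bear 0.38 e less charge at the transition state than at the reactant end of the path. In every 100 steps computed alike whose labelled atoms bear over 0.10 e less charge, signs aside, at the transition state, acetonitrile in the conductor-like model lowers the barrier in 31, raises it in 34 and leaves it about the same in 35: this step belongs to the 35 with about the same barrier; in SMD acetonitrile lowers this step's barrier. With the geometries unchanged, a better level, ωB97M-V/def2-TZVP, gives this step a gas-phase barrier of 20.4 kcal/mol.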